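`C[CH:3]=[C:6]=O.Fc1cc(F)cc([CH:7]=[O:9])c1>>C[C@H:3]1[C:6](=O)[O:9][C@@H:7]1c1cc(F)cc(F)c1`

`O=[C:6]=[CH:3]F.Fc1cc(F)cc([CH:7]=[O:9])c1>>O=[C:6]1[C@@H:3](F)[C@H:7](c2cc(F)cc(F)c2)[O:9]1`

The two reactions shown share their class: either one, taken from left to right as drawn, is a [2+2] cycloaddition of a ketene with a carbonyl compound to a beta-lactone.

One group is swapped between the two drawings: the methyl member has a methyl group on C3 of the ketene, and the fluoro member has a fluorine atom in that spot. The left-hand side of each reaction holds two separate molecules. One is the ketene, a short chain in which C3 is double-bonded to C6 and C6 is double-bonded to its oxygen. The other is the aldehyde, the same molecule for both members, in which C7 is double-bonded to O9 and carries a benzene ring with two fluorine atoms. The right-hand side holds a single molecule, built on a four-membered ring of C3, C6, O9 and C7. It has two new bonds that the left-hand side lacks: C3-C7 forms, and C6-O9 forms. C3-C6 drops to a single bond, and C7-O9 drops to a single bond. The changed group is attached directly to C3 on both sides. C3 is one of the atoms whose bonds change, and in the ring it is bonded to both C6 and C7.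

The level B3LYP-D3(BJ)/def2-SVP and electronic energy are common to the four reaction energies; a reaction energy is, for both members, the difference between the separate, relaxed molecules of the two sides, left-hand side subtracted from right-hand side; structures are not part of the comparison: reactants and products are the gas-phase ones in both media; lower means further towards the negative; at 1.0 kcal/mol or less apart, two reaction energies are too close to call.

Taken in the gas phase, the reaction energy is -30.4 kcal/mol in the methyl member's case and -40.0 kcal/mol in the fluoro member's; the difference comes to 9.6 kcal/mol, and the lower value belongs to the fluoro member.

For the reaction energy in a conductor-like polarizable continuum model of acetonitrile the calculation returns -31.2 kcal/mol for the methyl member and -40.3 kcal/mol for the fluoro member: a difference of 9.1 kcal/mol, and the fluoro member lies lower.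

The difference, the fluoro member's reaction energy less the methyl member's, is what a formal exchange would cost or give: the fluoro member's reaction forwards together with the methyl member's backwards.

The shifts from the gas phase to the conductor-like model of acetonitrile are -0.8 kcal/mol (the methyl member) and -0.3 kcal/mol (the fluoro member): the difference goes from -9.6 kcal/mol to -9.1 kcal/mol, a change of 0.5 kcal/mol.

Within the class (461 counted pairs from 357 reactions), signs aside, the median is 0.5 kcal/mol for a reaction energy's shift and 0.3 kcal/mol for a difference's change, and 0.8 kcal/mol bounds the change in eight pairs out of ten; a lower member is named in the gas phase in 393 pairs; in the conductor-like model of acetonitrile that member stays lower in 383, gives way in none, and the call is too close in 10; this pair was itself counted.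

If the pair is a new one of this class, carry the difference in the gas phase over unchanged; eight times out of ten the difference in the conductor-like model of acetonitrile lies within 0.8 kcal/mol of that; the ranking is kept in 383 of 393 ranked pairs; single reaction energies are shifted more, but less than twice as much: 0.5 kcal/mol against 0.3 kcal/mol in the median; whether the continuum model is right in itself, these counts do not say.

This pair: a change of 0.5 kcal/mol in the difference, within the 0.8 kcal/mol that covers eight pairs in ten; the ranking is the same both times: the fluoro member lies lower in the gas phase and in the conductor-like model of acetonitrile.

How often such an estimate holds was counted on some computed cases of the class; for further cases it may hold less often.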